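`CC(C)/[CH:3]=[S+:6]/[O-:8].COC[C:4](C)=[CH2:5]`

How does this sulfine join onto this alkene, bond by bond, and how high is the barrier on the way?

Let us take it patiently. Two new bonds have to be made, C3-C4 and O8-C5, in the reaction `CC(C)/[CH:3]=[S+:6]/[O-:8].COC[C:4](C)=[CH2:5]>>COC[C@:4]1(C)[C@@H:3](C(C)C)[S:6][O:8][CH2:5]1`. Alongside them, C3-S6 drops to a single bond, and C4-C5 drops to a single bond.

Now read the left side slowly. In `CC(C)/[CH:3]=[S+:6]/[O-:8]`, C3 carries an isopropyl group and one hydrogen and is double-bonded to S6. S6 bears the formal positive charge and is bonded to O8, which bears the formal negative charge. In `[CH2:5]=[C:4](C)COC`, C4 carries a methyl group and a methoxymethyl group, and C5 is the methylene end of the double bond. The two ends of the three-atom unit, C3 and O8, are the atoms that meet C4 and C5.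

On the right, `COC[C@@:4]1(C)[CH2:5][O:8][S:6][C@@H:3]1C(C)C` holds a ring of five atoms: C3, S6, O8, C5 and C4. Each of C3 and C4 is drawn as a stereocentre in that ring. The step drawn here, read from left to right, is a 1,3-dipolar cycloaddition of a sulfine (a thiocarbonyl oxide) to an alkene. The path we follow here is the endo one, with the methyl group as the reference group.

Two conventions come along with the numbers, so keep them in mind. Energies are given in electronic energy at B3LYP-D3(BJ)/def2-SVP in the gas phase, unless something else is named, and a barrier is counted from the complex of the two partners. The charges are IAO charges and the bond orders are of Wiberg's kind, in the IAO basis.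

The path has a single stage. We walk it from the reactant end, and the four atoms to keep your eye on are C3, C4, O8 and C5.

Where does the transition state lie? The transition state lies at 48% of the stretch of the path in which the bonds change. There, look at the pair C3 and C4 and at the pair O8 and C5: 48% into the stretch of the path in which the bonds change, the electronic energy at B3LYP-D3(BJ)/def2-SVP in the gas phase stands at 18.3 kcal/mol above the complex of the two partners; C3-C4 is 2.29 Å long (bond order 0.36), O8-C5 is 2.05 Å long (0.39).

How far have the bond changes come at that point? Judged by how far the bond changes have come, the transition state is early.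

How high is the barrier? The climb comes out as an 18.3 kcal/mol barrier in electronic energy above the complex of the two partners at B3LYP-D3(BJ)/def2-SVP in the gas phase. Right beside it stands a 27.5 kcal/mol barrier in electronic energy above the complex of the two partners at ωB97M-V/def2-TZVP//B3LYP-D3(BJ)/def2-SVP in the gas phase.

Then look again at the same atom pairs, C3 with C4 and O8 with C5: 76% into the stretch of the path in which the bonds change, the electronic energy at B3LYP-D3(BJ)/def2-SVP in the gas phase stands at 4.7 kcal/mol above the complex of the two partners; C3-C4 is 2.00 Å long (bond order 0.74), O8-C5 is 1.74 Å long (0.78). The point at 76% of that stretch is not the path's end: its energy stands 36.0 kcal/mol above the minimum at the product end of the path. The whole step comes with a -31.3 kcal/mol reaction energy in electronic energy between the minima at the two ends of the path at B3LYP-D3(BJ)/def2-SVP in the gas phase. A basis as small as def2-SVP describes oxidised sulfur poorly. B3LYP-D3(BJ)/def2-SVP puts this step's reaction energy too low: on the same geometries ωB97M-V/def2-TZVP gives -26.2 kcal/mol.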